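What the forecaster could see was the pair of drawn structures, the bonds that change, and the level and medium of the calculation; no energy, length or bond order was available to it. The reactant `C[c:7]1[cH:4][cH:5][nH][c:3]1O` is a five-membered ring with one nitrogen. C3 bears the hydroxy group, C7 bears the methyl group, and C3 and C5 are the two ring carbons joined to the nitrogen. In the product `C[C:7]1=[CH:4][CH:5]2N[C:3]12O` the bond C3-C5 forms across the ring. The nitrogen, C3 and C5 then make up a three-membered ring, and C3, C7, C4 and C5 a four-membered ring that keeps one double bond between C7 and C4.

The forecaster reasoned that this closure gives up the stabilisation of the cyclic conjugated reactant and builds two small fused rings. It expected the product to lie high above the reactant. The forecaster argued that the reverse opening would need some energy of its own, so that the forward barrier should exceed those of ordinary pericyclic steps. The substituents were thought to help only weakly: the methyl group was expected to leave the remaining double bond nearly unperturbed, and donation from oxygen and nitrogen to the new saturated centre at C3 was expected to fall short of compensating the cost. From a strongly unfavourable energy balance the forecaster inferred that the transition state should be late. It expected the cross-ring separation to have closed toward the final bond length by then.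

The geometry comes before the energies. The reacting atoms C3 and C5 form a ring of three atoms with the bridging nitrogen at the saddle point, and the path has a single stage. The optimised saddle point has C3-C5 at 1.90 Å at the transition state, against C3-C5 at 1.48 Å at the product end of the path. On this distance, the blind forecast of 1.95 Å for C3-C5 at the transition state came out 0.05 Å too long, which counts as a hit.

How far the electrons have moved is a separate question from the distance. For what follows, bond orders are Wiberg bond orders in the IAO basis and charges are IAO charges, at B3LYP-D3(BJ)/def2-SVP. The calculation assigns a bond order of 0.43 for C3-C5 at the transition state, and C3-C5 stands at 39% of its change in bond order. Around the carbon chain it finds a bond order of 0.96 for C3-C7, a bond order of 1.63 for C7-C4 and a bond order of 1.17 for C5-C4. The two ends of the new bond carry 0.25 e on C3 at the reactant end of the path and 0.43 e on C3 at the transition state, while the other end has -0.12 e on C5 at the reactant end of the path and -0.26 e on C5 at the transition state. The blind forecast that the transition state would be late does not hold: the transition state is early.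

The energies remain. By convention, barriers are counted from the minimum at the reactant end of the path; unless something else is named they are given in electronic energy, in the gas phase, at ωB97M-V/def2-TZVP//B3LYP-D3(BJ)/def2-SVP. The two minima are separated by a reaction energy in electronic energy between the minima at the two ends of the path at ωB97M-V/def2-TZVP//B3LYP-D3(BJ)/def2-SVP in the gas phase that comes to 70.4 kcal/mol. The climb to the saddle point is a barrier in electronic energy above the minimum at the reactant end of the path at ωB97M-V/def2-TZVP//B3LYP-D3(BJ)/def2-SVP in the gas phase that comes to 96.6 kcal/mol. Regarding that height, the blind forecast of 70.0 kcal/mol for the barrier in electronic energy above the minimum at the reactant end of the path at ωB97M-V/def2-TZVP//B3LYP-D3(BJ)/def2-SVP in the gas phase came out 26.6 kcal/mol too low.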